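`Clc1ccccc1C[C:3]#[CH:9].C[S:1][OH:2]`

Let's start with what sits on the reacting atoms; you can read all of it off the drawing. One molecule is a terminal alkyne. C9 is its end carbon and carries one hydrogen. C3 is the inner alkyne carbon and carries a methylene group, and that methylene leads to a benzene ring with a chlorine on the neighbouring ring carbon. The other molecule is small: S1 carries a methyl group and O2, and O2 carries H2. Here is the step as drawn: `Clc1ccccc1C[C:3]#[CH:9].C[S:1][OH:2]>>C[S@:1]([C:3](Cc1ccccc1Cl)=[CH2:9])=[O:2]`. What changes from left to right? Compare the two sides and you find the former H2 on C9 and S1 on C3. So two bonds form, C9-H2 and C3-S1, and O2-H2 breaks. And the sulfur? In the product it carries the methyl group, O2 and C3. As drawn, from left to right, this step is a syn addition of a sulfenic acid to an alkyne over five centres, giving the vinyl sulfoxide.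

Now to the energies. The saddle point and the minima on both sides were optimised at B3LYP-D3(BJ)/def2-SVP, and two further levels, M06-2X/def2-TZVP and PBE0-D3(BJ)/def2-SVP, are single points on those structures. One convention holds for all that comes: read every energy as electronic energy at B3LYP-D3(BJ)/def2-SVP in the gas phase unless the sentence names something else, and every barrier as measured from the separated molecules. How high is the barrier at this saddle point? And how far does that number differ from level to level? Take the shifts first. In the calculation, going from B3LYP-D3(BJ)/def2-SVP to M06-2X/def2-TZVP//B3LYP-D3(BJ)/def2-SVP, in electronic energy in the gas phase, raises the barrier, counted from the separated molecules, by 7.3 kcal/mol. What about the other single point? Here the calculation says that going from B3LYP-D3(BJ)/def2-SVP to PBE0-D3(BJ)/def2-SVP//B3LYP-D3(BJ)/def2-SVP, in electronic energy in the gas phase, lowers the barrier, counted from the separated molecules, by 2.2 kcal/mol. And the barriers themselves? As computed, keeping the structures of the saddle point and of the minima on both sides as B3LYP-D3(BJ)/def2-SVP gave them, the barrier in electronic energy above the separated molecules in the gas phase is 4.2 kcal/mol at B3LYP-D3(BJ)/def2-SVP, 11.5 kcal/mol at M06-2X/def2-TZVP and 2.0 kcal/mol at PBE0-D3(BJ)/def2-SVP.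

What lies between the two sides of the drawing? The calculation arrives at a reaction energy of -29.4 kcal/mol at B3LYP-D3(BJ)/def2-SVP in the gas phase, in electronic energy, between the separate, relaxed molecules of the two sides. The first single point brings a reaction energy of -28.8 kcal/mol at M06-2X/def2-TZVP//B3LYP-D3(BJ)/def2-SVP in the gas phase, in electronic energy, between the separate, relaxed molecules of the two sides. The second single point has a reaction energy of -33.0 kcal/mol at PBE0-D3(BJ)/def2-SVP//B3LYP-D3(BJ)/def2-SVP in the gas phase, in electronic energy, between the separate, relaxed molecules of the two sides.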